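How much does it cost to close this ring? I write the reaction down: `Cc1ccc(C(=O)N(C[CH:9]=[CH2:7])c2c(C)cc(Br)c[c:8]2)o1>>Cc1ccc(C(=O)N2C[CH:9][CH2:7][c:8]3cc(Br)cc(C)c32)o1`. I read the left side. C8 is an aromatic ring carbon with an open valence, and it stands next to the ring carbon that bears the nitrogen. On the other flank of that nitrogen-bearing carbon sits a methyl group, and bromine sits across the ring from the nitrogen. The nitrogen also carries an amide carbonyl and the allyl group. C7 is the methylene end of that allyl group, and C7-C9 is its double bond. Now the right side. C7-C8 is the new bond. C7-C9 becomes single, and C9 carries the open valence in the product. One bond forms and none breaks. The drawing shows an attack of an aryl radical on an allyl group that makes a six-membered ring. Now the transition state. How far apart are C7 and C8 there, and does C7-C9 look like a double bond or a single one? The computation shows C7-C8 of length 2.33 Å at the transition state, beside C7-C9 at 1.34 Å at the transition state. Against these I set a C7-C9 distance of 1.32 Å at the reactant end. The other side has C7-C9 measuring 1.49 Å at the product end and a C7-C8 distance of 1.51 Å in the path's last minimum. Now the height. I fix the terms: values are gas-phase free energy (298 K and 1 atm, low modes treated after Grimme), counted from the starting minimum. Both geometries and energies are those of OrbMol v2, which is a neural network potential. What does the step cost? It has a barrier of 5.0 kcal/mol. And where does it finish? The step closes with a -38.0 kcal/mol reaction energy, between the path's two minima. The path began from a single initial conformer. The potential imitates ωB97M-V/def2-TZVPD.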